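What does this step do to the atoms and bonds of its ring, and what stands at each reacting atom? As drawn in `O=[c:1]1[o:3][c:2](-c2c(F)c(F)c(F)c(F)c2F)[n:9][s:8]1>>O=[C:1]=[O:3].Fc1c(F)c(F)c([C:2]#[N+:9][S-:8])c(F)c1F`, C2 carries a pentafluorophenyl group, C1 carries an exocyclic oxygen, and N9 and S8 are bare ring atoms. The step drawn here, read from left to right, is a loss of carbon dioxide from a 1,3,4-oxathiazol-2-one to a nitrile sulfide.

The reactant is a neutral five-membered ring of two carbons, one oxygen, one nitrogen and one sulfur. Around this ring, C1 is bonded to O3 and S8, C2 to O3 and N9, and N9 to S8. Read with localised bonds, the ring has a double bond between C2 and N9, its other ring bonds are single, and the exocyclic oxygen is double-bonded to C1. On C2, the aryl group is joined through one ring carbon, and each of its five other ring carbons bears a fluorine, including both positions next to the point of attachment.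

The product side holds two separate molecules. One is carbon dioxide, built from C1, O3 and the exocyclic oxygen. The other is the nitrile sulfide, an open chain of C2, N9 and S8 with the pentafluorophenyl group on C2, a triple bond between C2 and N9, a formal positive charge on N9 and a formal negative charge on S8. The drawing has no new bond between atoms that were apart in the ring. C2-O3 breaks, and S8-C1 breaks. O3 ends bonded to C1 alone, and S8 ends bonded to N9 alone. C1-O3 rises to a double bond.

Electronic energies in the gas phase are used throughout; by reaction energy is meant the difference between the separate, relaxed molecules of the two sides; both levels are run on one set of geometries, from B3LYP-D3(BJ)/def2-SVP. At B3LYP-D3(BJ)/def2-SVP this step's reaction energy is 10.1 kcal/mol; at ωB97M-V/def2-TZVP it is 19.5 kcal/mol; that is a shift of +9.4 kcal/mol. For this class (261 counted steps), the shift has its median at +7.5 kcal/mol; +6.1 kcal/mol to +9.0 kcal/mol holds eight of ten; this step is among those counted and lies over that span. As to a further step of the class, the class's rule gives its reaction energy at ωB97M-V/def2-TZVP as the one at B3LYP-D3(BJ)/def2-SVP plus 7.5 kcal/mol, usually to within 1.5 kcal/mol, that span's farthest reach from its median; the margin is on the shift between the two levels alone, not on how accurate either level is. For this step the rule yields 10.1 kcal/mol plus 7.5 kcal/mol, that is 17.6 kcal/mol; the value computed at ωB97M-V/def2-TZVP is 19.5 kcal/mol, a gap of 1.9 kcal/mol, outside the margin.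

How often such an estimate holds was counted on some computed cases of the class; for further cases it may hold less often.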